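`C[Si](C)(C)[C:1]([CH:2]=[CH2:3])=[CH2:6].N#C[C:4]#[C:9]C#N`

Six atoms make up the ring in which the bonds change, C1, C2, C3, C4, C9 and C6, and the reaction as drawn is `C[Si](C)(C)[C:1]([CH:2]=[CH2:3])=[CH2:6].N#C[C:4]#[C:9]C#N>>C[Si](C)(C)[C:1]1=[CH:2][CH2:3][C:4](C#N)=[C:9](C#N)[CH2:6]1`. As drawn, from left to right, this step is a Diels-Alder reaction with an alkyne as the dienophile.

The left side holds two molecules. The diene `[CH2:3]=[CH:2][C:1](=[CH2:6])[Si](C)(C)C` is a butadiene with a trimethylsilyl group on the inner carbon C1, while C2 carries one hydrogen and C3 and C6 are its two methylene ends. Of these ends, C6 is bonded directly to C1, and C3 is reached from C1 through C2. The dienophile `N#C[C:4]#[C:9]C#N` is dicyanoacetylene, in which C4 and C9 are joined by a triple bond and each carries one cyano group. The right side holds one molecule, `C[Si](C)(C)C1=CCC(C#N)=C(C#N)C1`, a six-membered carbon ring with two double bonds.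

Two bonds form, and neither has a partner bond that breaks outright. C3-C4 joins one methylene end of the diene to one alkyne carbon, and C6-C9 joins the other methylene end to the other alkyne carbon. Each new bond links a methylene carbon to a carbon bearing a cyano group. C1-C6 drops to a single bond, and so does C3-C2. C2-C1 rises to a double bond, which places the new ring double bond on the silyl-bearing carbon. C4-C9 drops from a triple bond to a double bond.

Both reaction energies are taken between the separate, relaxed molecules of the two sides, the reactant side's energy being taken off the product side's; throughout this class two molecules become one; energies, geometries and harmonic frequencies alike come from B3LYP-D3(BJ)/def2-SVP, gas phase. The electronic reaction energy of this step, -69.7 kcal/mol, becomes -65.5 kcal/mol with zero-point energy: the correction amounts to +4.2 kcal/mol. Zero-point energy is what vibrations hold even at absolute zero; two molecules end as one, so free motion has turned into further vibrations, and the product side holds more zero-point energy. Taking every class together, over 22,029 computed steps in which two molecules become one, none larger than 28 non-hydrogen atoms, the corrections have their median at +4.5 kcal/mol; +3.4 kcal/mol to +5.6 kcal/mol holds four in five; for a similar step of a class not counted here: add 4.5 kcal/mol to its electronic reaction energy; margin 1.1 kcal/mol. That margin comes from the classes counted, most of them cycloadditions, and holds less often outside them. The 121 steps counted for this class have their median correction at +4.5 kcal/mol, and four in five of the corrections lie between +3.7 kcal/mol and +5.2 kcal/mol; this step lies inside that range. On a further step of the class the estimate of the reaction energy with zero-point energy is its electronic reaction energy plus 4.5 kcal/mol, give or take 0.8 kcal/mol (how far that range reaches from its median); a margin here is on the correction alone, not on the reaction energy's own accuracy. On this step the coarser rule gives -65.2 kcal/mol against -65.5 kcal/mol computed: 0.3 kcal/mol apart, inside the coarser rule's margin of 1.1 kcal/mol. Worked with the class's median, -69.7 kcal/mol plus 4.5 kcal/mol comes to -65.2 kcal/mol, 0.3 kcal/mol from the computed -65.5 kcal/mol, inside the class's margin of 0.8 kcal/mol; the two estimates are equally close.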